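`C[C@H]1C[O:9][CH2:11][O:13]1>>C[C@@H](C[O+:9]=[CH-:11])[OH:13]` is the first reaction on my page. `C[C@@H]1[N:2]([CH:8]=[O:7])[CH2:6]1>>[O+:7]#[C-:8].C[C@@H]1[N:2]=[CH:6]1.[H][H]` is the second reaction. Do these barriers keep their order, and their distance from each other, on the way from electronic energy to free energy?

I park the question and read the structures. I begin with the first reaction. Its reactant is `C[C@H]1C[O:9][CH2:11][O:13]1`. It is a five-membered ring with two oxygen atoms and three carbon atoms in it. A methyl group hangs on one ring carbon, a stereocentre. That carbon is bonded to O13. The other oxygen, O9, is bonded to a ring methylene group. C11 is bonded to both O9 and O13. C11 carries two hydrogen atoms, and H11 is one of them.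

What changes here? C11-O13 breaks. That opens the ring. C11-H11 breaks. O13-H11 forms. I commit: H11 moves from C11 to O13. O9-C11 rises to a double bond. Two bonds break and one bond forms. At the saddle point three of the four named atoms form a ring: C11, H11 and O13. O9-C11, the bond that rises to a double bond, lies outside that ring. The product is `C[C@@H](C[O+:9]=[CH-:11])[OH:13]`. It is an open chain. New at the end is a hydroxyl group, made of O13 and the former H11, on the carbon that bears the methyl group. New too are two formal charges: plus on O9, minus on C11. C11 keeps one hydrogen atom.

Now the second reaction. Its reactant is `C[C@@H]1[N:2]([CH:8]=[O:7])[CH2:6]1`. It is a three-membered ring of one nitrogen atom and two carbon atoms. Again a methyl group hangs on a ring carbon that is a stereocentre. The other ring carbon is C6, a methylene group, and H6 is one of its hydrogen atoms. The ring nitrogen is N2. N2 carries a formyl group: C8, with H8 on it and a double bond to O7.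

What changes here? N2-C8 breaks. That frees the formyl group from the ring. C8-H8 breaks. C6-H6 breaks. H6-H8 forms. C6-N2 rises to a double bond. The carbon-oxygen bond of the formyl group is drawn double at the start and triple at the end. Three bonds break and one bond forms. At the saddle point five of the six named atoms form a ring: H6, H8, C8, N2 and C6. O7 lies outside that ring. The products are `[O+:7]#[C-:8]`, `C[C@@H]1[N:2]=[CH:6]1` and `[H][H]`. I name them: carbon monoxide, a three-membered ring with a carbon-nitrogen double bond, and a hydrogen molecule. The ring stays closed throughout.

Where are the two alike? Each starts from one molecule, a saturated ring with a methyl group on a stereocentre. In each, a hydrogen atom leaves a carbon atom. In each, a bond from carbon to a ring heteroatom is cut. Each ends with a carbon drawn with a minus and an oxygen drawn with a plus, next to each other. Where do they part? One ring holds two oxygen atoms, the other holds a nitrogen atom. One ring opens, the other stays. One hydrogen atom lands on oxygen, the other pairs up with a second hydrogen atom. There is a carbonyl group at the start of one and none in the other. On the count of molecules, the second reaction turns one molecule into three, the first reaction one into one; in both a hydrogen is among the atoms whose bonds form or break.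

Now I need energies. All barriers here stand at ωB97M-V/def2-TZVP on geometries from B3LYP-D3(BJ)/def2-SVP in the gas phase; each barrier is counted from the minimum at the reactant end of the path. Zero-point and thermal terms come from the frequencies at B3LYP-D3(BJ)/def2-SVP, at 298.15 K. From electronic energy to free energy, the first reaction's barrier in kcal/mol reads 81.0, 76.3 (zero-point energy added), 76.3 (enthalpy), 76.6 (free energy, harmonic, 1 atm), 76.4 (free energy, low modes after Grimme, 1 M). For the second reaction, in kcal/mol: 84.4 in electronic energy, 76.9 with zero-point energy, 77.4 as an enthalpy, 76.2 as a free energy (harmonic, 1 atm), 76.4 as a free energy (low modes after Grimme, 1 M).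

I take the steps one at a time. For the zero-point term the calculation finds that adding zero-point energy moves the second reaction's barrier by -7.5 kcal/mol and the first reaction's by -4.7 kcal/mol: the second reaction's step is the lower by 2.8 kcal/mol. Next comes the step beyond the enthalpy: going from enthalpy to free energy (harmonic, 1 atm) moves the first reaction's barrier by +0.3 kcal/mol and the second reaction's by -1.2 kcal/mol: the first reaction's step is the higher by 1.5 kcal/mol.

How does each zero-point step stand among other computed reactions of its kind? -4.7 kcal/mol is the first reaction's zero-point step; the 5,363 computed reactions in which one molecule stays one have a median of -2.2 kcal/mol, with the first tenth at -3.9 kcal/mol and the last at -0.9 kcal/mol: it lies below the first. Among the 1,588 computed reactions in which one molecule ends as more the zero-point step has a median of -4.2 kcal/mol and its first and last tenth at -6.1 kcal/mol and -2.3 kcal/mol: the second reaction's, -7.5 kcal/mol, lies below the first.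

Then the standard state. From 1 atm to 1 M neither free-energy barrier moves: in each reaction one species becomes one saddle point.

Back to order and distance: the second reaction's barrier is the higher by 3.4 kcal/mol in electronic energy; in free energy (low modes after Grimme, 1 M) nothing is left of the gap: the two are equal.

Which of the pair has the lower zero-point step, and how common is that among such pairs? As in 73 of 100 pairs of this kind, the reaction whose molecule ends as more has the lower zero-point step.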